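I put the reaction in front of me: `[C@@H]1(O)[C@@]([C@@H](CO)O[C@H]1n1c2ncnc(c2c(-c2occc2)c1)N)(O)[C:1]#[CH:5].c1c(ccc(c1)OC)[N:8]=[N+:6]=[N-:4]>>Nc1c2c(n(cc2-c2occc2)[C@H]2[C@H](O)[C@]([C@@H](CO)O2)([c:1]2[cH:5][n:8]([n:6][n:4]2)-c2ccc(cc2)OC)O)ncn1`. The forecaster pictured a concerted but asynchronous step. The forecaster was shown the structures, the bonds that change, the method and what was asked, and no number.

I start with the cost of the step. The forecaster reasoned that the azide would have to bend from near linearity. It thought the alkyne would have to bend at both carbons as well. The forecaster concluded that distortion energy would make up much of the barrier. The forecaster judged that neither partner was strongly activated.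

One more item belongs to the height. The forecaster pictured the large nucleoside holding the anisyl ring through weak contacts. Part of that contact should be lost at the saddle point, and that loss should add some height. The forecaster thought some of it might remain because the partners would be close. From these points the forecaster inferred one figure for the barrier.

Now the geometry. The forecaster reasoned that C5 was the open terminal carbon. It reasoned that the aryl-bearing nitrogen N8 would carry the larger orbital coefficient. C5-N8 should therefore run ahead at the saddle point. The forecaster thought the quaternary sugar carbon on C1 would keep that atom back. C1-N4 should sit further out, with the terminal azide nitrogen N4 as its partner. From this the forecaster inferred a length for each bond.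

I leave the forecast here and turn to the calculation. The reaction is a cycloaddition of an azide to a terminal alkyne that gives the 1,4-triazole. OrbMol v2 (a neural network potential) supplied both geometries and energies. The potential was fitted to ωB97M-V with def2-TZVPD. Geometries and energies both include a correction from a small network trained on related steps at the potential's target DFT level. Barriers count from the complex of both partners, in gas-phase electronic energy.

How high is the climb? The computation yields a 24.5 kcal/mol barrier. The blind forecast of 24.0 kcal/mol for the barrier lay 0.5 kcal/mol too low. For the whole step I note a reaction energy of -70.4 kcal/mol between the minima at either end. The start is one located arrangement of the partners, in one conformer, which need not be the lowest.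

Next I read the drawn product once more. In it C5 is bonded to N8 and C1 is bonded to N4. The product holds a new five-membered ring.

I want the bond orders before the lengths. GFN2-xTB provided the Wiberg bond orders and the charges. The two forming bonds show a C5-N8 bond order of 0.26 in the transition structure and a C1-N4 bond order of 0.24. The alkyne carbons carry a C5-C1 bond order of 2.58. Inside the azide I read an N8-N6 bond order of 1.46 and an N6-N4 bond order of 2.08.

Now the product, for scale. It has C5-N8 measuring 1.35 Å at the path's product end and a C1-N4 distance of 1.36 Å at the end of the path.

I go to the saddle point and take the bond at C5. The optimised structure has C5-N8 of length 2.09 Å in the transition structure. The guess of 2.10 Å for C5-N8 was 0.01 Å too long. Next comes the bond at C1. The saddle point shows C1-N4 at 2.22 Å. The forecast of 2.25 Å for C1-N4 ended up 0.03 Å too long. The drawing leaves out a hydrogen bond from a hydroxyl hydrogen to N4, present at all three points.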